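Which bonds change in a chain of two computed steps that begins with `C=[CH:4][O:1]/[C:3](C)=[N:8]/C`, what does each step leave behind, and how high do the saddle points stand?

Let us take the opening step and its bonds: in step 1 N8-C4 forms and C4-O1 breaks. To see what that means, read the reactant with its labels, `C=[CH:4][O:1]/[C:3](C)=[N:8]/C`. A vinyl group is bonded by its carbon C4 to the oxygen O1. O1 is bonded to C3. C3 bears a methyl group and is drawn with a double bond to N8, and N8 bears a methyl group of its own. C4, O1, C3 and N8 are thus bonded one to the next in the drawing, and at the saddle point the reacting atoms form a ring of four atoms. In the product the vinyl carbon C4 is bonded to N8 in place of O1.

What this leaves behind is `C=CN(C)C(C)=O`, with labels `C=[CH:4][N:8](C)[C:3](C)=[O:1]`. Read it atom by atom. The nitrogen N8 now has three carbon neighbours: the vinyl carbon C4, its methyl group and C3. The oxygen O1 has C3 as its only neighbour and is drawn with a double bond to it. N8-C3 drops to a single bond and C3-O1 rises to a double bond, as the two drawings show. Both molecules are open chains, and they are isomers: the vinyl group has changed its place of attachment, and the drawn double bond has changed sides at C3.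

How far has each of these four bonds come at the saddle point? For that you need to know what is being counted: the charges are IAO charges and the bond orders are of Wiberg's kind, in the IAO basis, at B3LYP-D3(BJ)/def2-SVP on the data set's geometries. For the two bonds to the vinyl carbon, the calculation finds a bond order of 0.55 for C4-O1 at the saddle point of step 1 and a bond order of 0.50 for N8-C4. The two bonds at C3 come out with a bond order of 1.56 for N8-C3 and a bond order of 1.28 for C3-O1. And the distances? The optimised structure has lengths of 1.74 Å for C4-O1 and 1.85 Å for N8-C4.

One remark on the labels belongs here.

The labels are carried from one step into the next, so that an atom has one label throughout. Where a molecule has several like atoms, which of them gets the label is our convention, no finding.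

Now the second step: in step 2 C3-H4 forms and C4-H4 and N8-C3 break. In the reactant of this step H4 is the hydrogen on C4, the vinyl carbon bonded to N8, and C3 is the carbonyl carbon on the other side of N8. H4, C4, N8 and C3 are the reacting atoms, and at the saddle point they form a ring of four atoms. In the products this hydrogen sits on C3, and N8 and C3 are no longer bonded, which gives two molecules.

One of them is `C=C=NC`, with labels `C=[C:4]=[N:8]C`. In it C4 is bonded to two atoms alone, the terminal methylene carbon and N8, and both bonds are drawn double. N8-C4 rises to a double bond. N8 keeps its methyl group. The second molecule is `CC=O`, with labels `C[CH:3]=[O:1]`. Here C3 carries its methyl group, the former H4 and the double bond to O1.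

Where does H4 stand between its two carbons at the saddle point, and how long is the bond from nitrogen to the carbonyl carbon there? Computed there are a C3-H4 distance of 1.34 Å at the saddle point of step 2, a C4-H4 distance of 1.42 Å and an N8-C3 distance of 1.92 Å. In bond orders this picture has a bond order of 0.46 for C3-H4 and a bond order of 0.37 for C4-H4. The breaking bond at nitrogen comes with a bond order of 0.42 for N8-C3, and the bond beside it with a bond order of 1.40 for N8-C4.

From the first structure to the last, by the labels: N8-C4 and C3-H4 are there at the end and were not at the start; C4-O1, C4-H4 and N8-C3 were there at the start and are not at the end.

That is the chemistry as the drawings and the saddle points show it. What remains is your question about heights: how high does each saddle point stand, and where does each product side lie?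

What is given here are electronic energies, without zero-point or thermal corrections, at B3LYP-D3/TZVP in the gas phase, and a barrier counts from the side before its step, each molecule optimised on its own.

The energies are the RGD1 data set's own, at B3LYP-D3/TZVP; the set tied each saddle point to its reaction by a trained classifier and reports no path followed from any of them at a DFT level; bond orders and charges are ours, at B3LYP-D3(BJ)/def2-SVP on its geometries.

The data set lists step 1 in the opposite direction: there the side told here as the reactant is listed as the product, and the barrier told here is counted from the data set's own energies of the saddle point and of that side.

We have joined these steps, which the data set holds as separate entries: one entry's product is the next entry's reactant, and its energies in the two entries agree within 0.05 kcal/mol. The numbers do not say that a molecule would take this road.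

The profile in kcal/mol, heights counted from the starting molecule: step 1, a barrier of 42.2 to a saddle point at 42.2, product at -22.2; step 2, a barrier of 92.0 to a saddle point at 69.8, products at 18.2.

Two statements concern the sides that the steps leave behind. From the product of step 1 it is 64.4 kcal/mol back over step 1's saddle point and 92.0 kcal/mol on over step 2's: the way back is the lower one. As for the last side, the end of this chain lies 18.2 kcal/mol above the starting molecule.

The remaining statements are about the second step and its saddle point. The product of step 1 lies 22.2 kcal/mol below the starting molecule; step 2's barrier is 92.0 kcal/mol; so its saddle point lies 69.8 kcal/mol above the starting molecule. Judged by electronic energy, step 2 is the slowest step of this chain: its barrier, 92.0 kcal/mol, is the largest, and it is also the largest rise to any later saddle point. And the saddle point of step 2, 69.8 kcal/mol above the starting molecule, is the highest point of this chain.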